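In `C[C:9](C)(/[CH:7]=[CH:1]/c1ccc([N+](=O)[O-])cc1)[S:6][C:5]#[N:8]>>C[C:9](C)=[CH:7][C@H:1](c1ccc([N+](=O)[O-])cc1)[N:8]=[C:5]=[S:6]`, one bond has to be made and one has to be broken: N8-C1 forms and S6-C9 breaks. Reading the two structures side by side, sulfur starts on C9, the carbon with the two methyl groups, and nitrogen ends on C1, the carbon with the nitrophenyl ring. The rest of the chain has to reshuffle. C7-C1 drops to a single bond and C9-C7 rises to a double bond. At the other end, C5-S6 rises to a double bond and N8-C5 drops from a triple to a double bond. The step drawn here, read from left to right, is a [3,3]-sigmatropic rearrangement of an allylic cyanate or thiocyanate to an isocyanate or isothiocyanate.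

What I want to know as a synthetic chemist is how high the climb is for this shift, and how much that number depends on the method used to get it. The saddle point, where the reacting atoms form a ring of six atoms, and the minima on both sides were optimised at B3LYP-D3(BJ)/def2-SVP. Every other level here is a single point on those geometries. Two questions are open. How high is the barrier at each level? And how far does each level stand from the level of the geometry?

Here the level is B3LYP-D3(BJ)/def2-SVP in the gas phase, energies are told in electronic energy and a barrier is measured from the reactant at its lowest located minimum, save where something else is named. The calculation starts us off with a barrier of 14.8 kcal/mol above the reactant at its lowest located minimum, in electronic energy at B3LYP-D3(BJ)/def2-SVP in the gas phase. The next single point comes out at a barrier of 18.6 kcal/mol above the reactant at its lowest located minimum, in electronic energy at PBE0-D3(BJ)/def2-SVP//B3LYP-D3(BJ)/def2-SVP in the gas phase. Its partner with the other basis set shows a barrier of 19.1 kcal/mol above the reactant at its lowest located minimum, in electronic energy at PBE0-D3(BJ)/def2-TZVP//B3LYP-D3(BJ)/def2-SVP in the gas phase. A second pair of levels opens with a barrier of 22.1 kcal/mol above the reactant at its lowest located minimum, in electronic energy at ωB97X-D/def2-SVP//B3LYP-D3(BJ)/def2-SVP in the gas phase. Its other member gives a barrier of 22.6 kcal/mol above the reactant at its lowest located minimum, in electronic energy at ωB97X-D/def2-TZVP//B3LYP-D3(BJ)/def2-SVP in the gas phase. The last level brings a barrier of 23.4 kcal/mol above the reactant at its lowest located minimum, in electronic energy at M06-2X/def2-TZVP//B3LYP-D3(BJ)/def2-SVP in the gas phase.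

Now the other end of the path: where does the product stand against the reactant? The product side opens with a reaction energy that comes to -7.7 kcal/mol between the reactant and the product, each at its lowest located minimum, in electronic energy at B3LYP-D3(BJ)/def2-SVP in the gas phase. The first single point has a reaction energy that comes to -9.1 kcal/mol between the reactant and the product, each at its lowest located minimum, in electronic energy at PBE0-D3(BJ)/def2-SVP//B3LYP-D3(BJ)/def2-SVP in the gas phase. Its partner has a reaction energy that comes to -5.1 kcal/mol between the reactant and the product, each at its lowest located minimum, in electronic energy at PBE0-D3(BJ)/def2-TZVP//B3LYP-D3(BJ)/def2-SVP in the gas phase. From the second pair comes a reaction energy that comes to -9.2 kcal/mol between the reactant and the product, each at its lowest located minimum, in electronic energy at ωB97X-D/def2-SVP//B3LYP-D3(BJ)/def2-SVP in the gas phase. Beside it stands a reaction energy that comes to -4.9 kcal/mol between the reactant and the product, each at its lowest located minimum, in electronic energy at ωB97X-D/def2-TZVP//B3LYP-D3(BJ)/def2-SVP in the gas phase. The last level closes the series with a reaction energy that comes to -2.2 kcal/mol between the reactant and the product, each at its lowest located minimum, in electronic energy at M06-2X/def2-TZVP//B3LYP-D3(BJ)/def2-SVP in the gas phase.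

Back to the barrier, this time as a shift from the level of the geometry, with the levels taken in the same order. For the first single point, in electronic energy in the gas phase, the change from B3LYP-D3(BJ)/def2-SVP to PBE0-D3(BJ)/def2-SVP//B3LYP-D3(BJ)/def2-SVP raises the barrier, counted from the reactant at its lowest located minimum, by 3.8 kcal/mol. With its partner, in electronic energy in the gas phase, the change from B3LYP-D3(BJ)/def2-SVP to PBE0-D3(BJ)/def2-TZVP//B3LYP-D3(BJ)/def2-SVP raises the barrier, counted from the reactant at its lowest located minimum, by 4.3 kcal/mol. Turning to the second pair, in electronic energy in the gas phase, the change from B3LYP-D3(BJ)/def2-SVP to ωB97X-D/def2-SVP//B3LYP-D3(BJ)/def2-SVP raises the barrier, counted from the reactant at its lowest located minimum, by 7.3 kcal/mol. For the other member of that pair, in electronic energy in the gas phase, the change from B3LYP-D3(BJ)/def2-SVP to ωB97X-D/def2-TZVP//B3LYP-D3(BJ)/def2-SVP raises the barrier, counted from the reactant at its lowest located minimum, by 7.8 kcal/mol. Finally, in electronic energy in the gas phase, the change from B3LYP-D3(BJ)/def2-SVP to M06-2X/def2-TZVP//B3LYP-D3(BJ)/def2-SVP raises the barrier, counted from the reactant at its lowest located minimum, by 8.6 kcal/mol.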